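`CC(C)C[S@@:9](=O)[O:5][CH2:2][C:3]#[CH:8]`

I start with the ring at the transition state: five reacting atoms, S9, O5, C2, C3 and C8. Here is the step as drawn: `CC(C)C[S@@:9](=O)[O:5][CH2:2][C:3]#[CH:8]>>CC(C)C[S@:9](=O)([CH:8]=[C:3]=[CH2:2])=[O:5]`. As drawn, from left to right, this step is a [2,3] rearrangement of a propargyl sulfinate to an allenyl sulfone.

Now I read the drawing. In the reactant, O5 links S9 to the methylene carbon C2. C2 is bonded to C3, and C3 is joined to C8 by a triple bond. C8 carries a hydrogen at the end of the chain. S9 keeps its other oxygen and its branched alkyl chain on both sides of the arrow. In the product, C8 is bonded to S9, and O5 is bonded to S9 alone. So I walk round the ring. C8-S9 forms. C2-O5 breaks. O5-S9 rises to a double bond. C3-C2 rises to a double bond. C8-C3 goes from triple to double.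

One saddle point, several kinds of energy. How high is it in bare electronic energy? How far does that figure move as I go from one kind of energy to the next? And where does the path end?

I fix my convention now. Read every energy as electronic energy at ωB97M-V/def2-TZVP on geometries from B3LYP-D3(BJ)/def2-SVP in the gas phase unless the sentence names something else, and every barrier as measured from the reactant at its lowest located minimum.

Bare electronic energy comes first. The calculation gives the step a barrier of 28.8 kcal/mol above the reactant at its lowest located minimum, in electronic energy at ωB97M-V/def2-TZVP//B3LYP-D3(BJ)/def2-SVP in the gas phase.

Next I add zero-point energy. The step now has a barrier of 28.5 kcal/mol above the reactant at its lowest located minimum, in electronic energy with zero-point energy at ωB97M-V/def2-TZVP//B3LYP-D3(BJ)/def2-SVP in the gas phase. Put as a shift, the barrier, counted from the reactant at its lowest located minimum, moves by 0.3 kcal/mol, which counts as about the same, when electronic energy with zero-point energy takes the place of electronic energy at B3LYP-D3(BJ)/def2-SVP in the gas phase.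

I move on to enthalpy. Here I find a barrier of 27.8 kcal/mol above the reactant at its lowest located minimum, in enthalpy at ωB97M-V/def2-TZVP//B3LYP-D3(BJ)/def2-SVP in the gas phase. Put as a shift, the barrier, counted from the reactant at its lowest located minimum, moves by 1.0 kcal/mol, which counts as about the same, when enthalpy takes the place of electronic energy at B3LYP-D3(BJ)/def2-SVP in the gas phase.

Free energy is my next stop. I write down a barrier of 29.7 kcal/mol above the reactant at its lowest located minimum, in free energy (harmonic, 1 atm) at ωB97M-V/def2-TZVP//B3LYP-D3(BJ)/def2-SVP in the gas phase. Counted as a shift, the barrier, counted from the reactant at its lowest located minimum, moves by 0.9 kcal/mol, which counts as about the same, when free energy (harmonic, 1 atm) takes the place of electronic energy at B3LYP-D3(BJ)/def2-SVP in the gas phase.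

Now the low modes. I take the other treatment and get a barrier of 29.3 kcal/mol above the reactant at its lowest located minimum, in free energy (low modes after Grimme, 1 atm) at ωB97M-V/def2-TZVP//B3LYP-D3(BJ)/def2-SVP in the gas phase. Counted as a shift, the barrier, counted from the reactant at its lowest located minimum, moves by 0.5 kcal/mol, which counts as about the same, when free energy (low modes after Grimme, 1 atm) takes the place of electronic energy at B3LYP-D3(BJ)/def2-SVP in the gas phase.

The standard state comes last. The standard state is the reference pressure or concentration that a free energy is quoted for, and for dissolved species it is a concentration. With that reference changed, I write down a barrier of 29.7 kcal/mol above the reactant at its lowest located minimum, in free energy (harmonic, 1 M) at ωB97M-V/def2-TZVP//B3LYP-D3(BJ)/def2-SVP in the gas phase. The low-mode version comes to a barrier of 29.3 kcal/mol above the reactant at its lowest located minimum, in free energy (low modes after Grimme, 1 M) at ωB97M-V/def2-TZVP//B3LYP-D3(BJ)/def2-SVP in the gas phase.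

Now the end of the path. I record a -0.6 kcal/mol reaction energy between the minima at the two ends of the path, in electronic energy at B3LYP-D3(BJ)/def2-SVP in the gas phase. I also record a -12.9 kcal/mol reaction energy between the minima at the two ends of the path, in electronic energy at ωB97M-V/def2-TZVP//B3LYP-D3(BJ)/def2-SVP in the gas phase.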